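In the labelled reaction `C[C:2]1=[C:1](C)[C@H:5](C2CC2)[C:6]1=O>>C[C:2](/[C:1](C)=[CH:5]/C1CC1)=[C:6]=O`, a methyl group sits on each of the alkene carbons C1 and C2, a cyclopropyl group and a hydrogen sit on C5, and C6 carries the carbonyl oxygen. As drawn, from left to right, this step is an electrocyclic ring opening of a cyclobutenone to a vinylketene. On the left stands a single molecule with a four-membered carbon ring that runs C1, C2, C6, C5, with the ring's double bond between C2 and C1. On the right stands a single molecule, the vinylketene, in which the four-membered ring is gone. The bond that breaks is C6-C5, between the carbonyl carbon and the carbon bearing the cyclopropyl group. No two atoms that are unconnected on the left are joined on the right. C2-C1 drops to a single bond. C1-C5 rises to a double bond. C6-C2 rises to a double bond, and C6 then carries two double bonds, one to C2 and one to oxygen. C5 is a stereocentre in the reactant and an alkene carbon in the product, and the C1-C5 double bond is drawn with the cyclopropyl group trans to C2. For both reaction energies the reactant side's energy is taken off the product side's: a difference between the reactant and the product, each at its lowest located minimum; the geometries, the harmonic frequencies and the energies all come from one level, B3LYP-D3(BJ)/def2-SVP in the gas phase; the class is one in which one molecule becomes another. For this step the calculation gives a reaction energy of 3.2 kcal/mol in electronic energy and of 2.7 kcal/mol with zero-point energy: its correction is -0.5 kcal/mol. Zero-point energy is what vibrations hold even at absolute zero; the number of molecules stays the same, so no free motion is traded for vibration: the correction comes from vibrations that have grown stiffer or softer. For the 14,077 computed steps of whatever class in which one molecule becomes another, the largest with 26 non-hydrogen atoms, the corrections centre on a median of 0.0 kcal/mol, with four in five between -0.9 kcal/mol and +1.8 kcal/mol; without a class to go by, the estimate is the electronic reaction energy itself, give or take 1.8 kcal/mol. Set apart as this class, 919 counted steps show a median correction of -1.0 kcal/mol, with -1.3 kcal/mol to -0.6 kcal/mol for four in five; the step told here stands over that range. The reaction energy with zero-point energy of a further step of this class is estimated by its electronic reaction energy less 1.0 kcal/mol, the margin being 0.4 kcal/mol, as far as that range reaches from the median; neither margin says how accurate a reaction energy is at this level: each measures the spread of the correction. Worked on this step, the rule by the count of molecules keeps 3.2 kcal/mol; computed: 2.7 kcal/mol; 0.5 kcal/mol apart, inside the count's margin of 1.8 kcal/mol. By the class's rule the estimate is 3.2 kcal/mol less 1.0 kcal/mol, or 2.2 kcal/mol: a gap of 0.5 kcal/mol to the computed 2.7 kcal/mol, outside that rule's margin of 0.4 kcal/mol; on this step neither rule is the closer.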